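`CN(C)C(=O)[C@@:8](C1CC1)([C:6](=[O:4])[O-:9])[N+:5](=O)[O-]`

Can you walk me through what happens to this anion as the bond C6-C8 breaks?

Gladly, and we start with the structures. At the reactant end of the path sits `CN(C)C(=O)[C@@:8](C1CC1)([C:6](=[O:4])[O-:9])[N+:5](=O)[O-]`. Take C8 as your centre. It carries four groups: the dimethylamide group, a three-membered carbon ring, the nitro group through N5, and the carboxylate group through C6. C6 holds O4 by a double bond and O9 by a single bond, and O9 bears a formal negative charge. N5 bears a formal positive charge, with one oxygen double-bonded to it and one oxygen carrying a formal negative charge.

Now lay the two sides next to each other: `CN(C)C(=O)[C@@:8](C1CC1)([C:6](=[O:4])[O-:9])[N+:5](=O)[O-]>>CN(C)C(=O)[C:8](C1CC1)=[N+:5]([O-])[O-].[C:6](=[O:4])=[O:9]`. The step drawn here, read from left to right, is a loss of carbon dioxide from a nitroacetate anion. The one bond drawn as breaking is C6-C8. On the right, C6 stands in `[O:4]=[C:6]=[O:9]`, doubly bonded to both O4 and O9. O9-C6 rises to a double bond. C8-N5 rises to a double bond as well, while the double bond from N5 to oxygen drops to a single bond. The other fragment is `CN(C)C(=O)[C:8](C1CC1)=[N+:5]([O-])[O-]`, where N5 carries two oxygens with a formal negative charge on each.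

The setting, unless another is named: electronic energy, B3LYP-D3(BJ)/ma-def2-SVP (with p functions on hydrogen), a conductor-like polarizable continuum model of water, with a barrier measured from the minimum at the reactant end of the path; the geometries were optimised in that medium too. Charges are IAO charges and bond orders are Wiberg bond orders in the IAO basis. Keep your eye on C6-C8: the point at 27% of the stretch of the path in which the bonds change has an electronic energy at B3LYP-D3(BJ)/ma-def2-SVP (with p functions on hydrogen) in a conductor-like polarizable continuum model of water of 4.4 kcal/mol above the minimum at the reactant end of the path, with 1.92 Å for C6-C8 (bond order 0.54).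

At what point of the stretch has C6-C8 gone through the middle of its change? C6-C8 reaches half of its change at 42% of the stretch of the path in which the bonds change.

Where does the transition state lie? The transition state comes at 50% of that stretch. Judged by how far the bond changes have come, the transition state is late. The path runs in one stage. The transition state has the s-trans shape: the non-reacting carbonyl group on C8 has its oxygen on the side of its bond to C8 away from the forming double bond C8-N5.

How high is the transition state? The climb comes out as a 6.0 kcal/mol barrier above the minimum at the reactant end of the path, in electronic energy at B3LYP-D3(BJ)/ma-def2-SVP (with p functions on hydrogen) in a conductor-like polarizable continuum model of water. Beside that stands a 9.9 kcal/mol barrier above the minimum at the reactant end of the path, in electronic energy at ωB97M-V/def2-TZVP//B3LYP-D3(BJ)/ma-def2-SVP (with p functions on hydrogen) in a conductor-like polarizable continuum model of water.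

Read C6-C8 once more, and the point at 73% of the stretch of the path in which the bonds change has an electronic energy at B3LYP-D3(BJ)/ma-def2-SVP (with p functions on hydrogen) in a conductor-like polarizable continuum model of water of 4.5 kcal/mol above the minimum at the reactant end of the path, with 2.38 Å for C6-C8 (bond order 0.13).

From the point at 73% of that stretch the energy has 8.2 kcal/mol yet to fall to the minimum at the product end of the path. The step as a whole has a -3.7 kcal/mol reaction energy between the minima at the two ends of the path, in electronic energy at B3LYP-D3(BJ)/ma-def2-SVP (with p functions on hydrogen) in a conductor-like polarizable continuum model of water.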